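Start with what sits on the reacting atoms. In `Clc1ccc([CH:8]=[N+:9]=[N-:7])cc1` the carbon C8 carries one hydrogen and a para-chlorophenyl ring, and it is joined through N9 to the end nitrogen N7. In `FC(F)(F)[C:4]#[CH:3]` the alkyne carbon C3 carries only a hydrogen, while C4 carries the trifluoromethyl group. Two new bonds are needed: C8-C3 forms and N7-C4 forms, and the product `FC(F)(F)[C:4]1=[CH:3][C@H:8](c2ccc(Cl)cc2)[N:9]=[N:7]1` holds a five-membered ring.

The forecaster reasoned that C8 is the nucleophilic end of the diazo unit and that the chlorophenyl group leaves it reasonably electron rich. It reasoned that the trifluoromethyl group makes the alkyne a good partner, with C3 as its more electrophilic carbon. From this pairing the forecaster expected an easy climb, which the aryl group should make a little harder by steadying the diazo compound and by its contact with the alkyne. For the energy released, the forecaster argued that pi bonds would be traded for two sigma bonds. It thought that the ring would get no extra stabilisation, yet it expected the trade to leave the product well below the starting pair.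

Now the numbers need a convention: barriers are counted from the separated molecules; unless something else is named they are given in electronic energy, in the gas phase, at ωB97M-V/def2-TZVP//B3LYP-D3(BJ)/def2-SVP. For this saddle point, whose reacting atoms form a ring of five, the calculation gives a barrier in electronic energy above the separated molecules at ωB97M-V/def2-TZVP//B3LYP-D3(BJ)/def2-SVP in the gas phase that comes to 11.5 kcal/mol. On the height of the climb, the blind forecast of 10.0 kcal/mol for the barrier in electronic energy above the separated molecules at ωB97M-V/def2-TZVP//B3LYP-D3(BJ)/def2-SVP in the gas phase lies 1.5 kcal/mol under the calculated value and counts as a hit. The other side of the step shows a reaction energy in electronic energy between the separate, relaxed molecules of the two sides at ωB97M-V/def2-TZVP//B3LYP-D3(BJ)/def2-SVP in the gas phase that comes to -56.9 kcal/mol. The blind forecast of -45.0 kcal/mol for the reaction energy in electronic energy between the separate, relaxed molecules of the two sides at ωB97M-V/def2-TZVP//B3LYP-D3(BJ)/def2-SVP in the gas phase lies 11.9 kcal/mol over the calculated value.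

The same saddle point can be quoted in other kinds of energy. With the vibrations at rest counted in, going from electronic energy to electronic energy with zero-point energy at B3LYP-D3(BJ)/def2-SVP in the gas phase moves the barrier, counted from the separated molecules, by 0.8 kcal/mol, which counts as about the same. The enthalpy of activation is the heat content of the saddle point minus that of the starting molecules, thermal energy included. Here going from electronic energy to enthalpy at B3LYP-D3(BJ)/def2-SVP in the gas phase moves the barrier, counted from the separated molecules, by 0.5 kcal/mol, which counts as about the same. The next step is the free energy, where going from electronic energy to free energy (harmonic, 1 atm) at B3LYP-D3(BJ)/def2-SVP in the gas phase raises the barrier, counted from the separated molecules, by 12.1 kcal/mol. With the low modes handled after Grimme and the standard state changed, one finds a barrier in free energy (low modes after Grimme, 1 M) above the separated molecules at ωB97M-V/def2-TZVP//B3LYP-D3(BJ)/def2-SVP in the gas phase that comes to 23.3 kcal/mol.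

Next come other levels of theory on the same geometries: keeping the structures of the saddle point and of the minima on both sides as B3LYP-D3(BJ)/def2-SVP gave them, the barrier in electronic energy above the separated molecules in the gas phase is 8.7 kcal/mol at B3LYP-D3(BJ)/def2-SVP, 10.7 kcal/mol at B3LYP-D3(BJ)/def2-TZVP, 13.3 kcal/mol at M06-2X/def2-TZVP, 14.0 kcal/mol at ωB97X-D/def2-TZVP and 11.5 kcal/mol at ωB97M-V/def2-TZVP. Last, the surroundings. For acetonitrile, going from the gas phase to the SMD (solvation model based on density) continuum model of acetonitrile at B3LYP-D3(BJ)/def2-SVP, in electronic energy, moves the barrier, counted from the separated molecules, by 1.0 kcal/mol, which counts as about the same. For toluene, going from the gas phase to the SMD (solvation model based on density) continuum model of toluene at B3LYP-D3(BJ)/def2-SVP, in electronic energy, moves the barrier, counted from the separated molecules, by 0.5 kcal/mol, which counts as about the same.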